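How high is the barrier for this addition, and how far does the number differ from one level of theory to another?

Start with the structures, before any energy. The reaction is `C[C:2]#[N+:5][S-:8].C[C:1](c1cccs1)=[O:9]>>C[C:2]1=[N:5][S:8][O:9][C@@:1]1(C)c1cccs1`. C2 carries a methyl group and is triply bonded to N5, which bears the positive formal charge; S8, on the far side of N5, bears the negative one. C1 is a carbonyl carbon: it carries a methyl group and a thiophene ring, and O9 is double-bonded to it. Two bonds form, C2-C1 and S8-O9, and a five-membered ring closes that holds C1, C2, N5, S8 and O9. C1-O9 drops to a single bond, and C2-N5 is drawn as a double bond in the product.

The step drawn here, read from left to right, is a 1,3-dipolar cycloaddition of a nitrile sulfide to a carbonyl group. This way round is one of two ways in which these two partners could add; calculation alone does not settle which way such partners take in an experiment.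

What height belongs to the saddle point of this step, and what number does each level attach to it? The saddle point and the minima on both sides were optimised at B3LYP-D3(BJ)/def2-SVP, and every other level in this answer is a single point on those geometries. One convention comes first: the level is B3LYP-D3(BJ)/def2-SVP in the gas phase, the energies are given in electronic energy and a barrier is counted from the separated molecules, unless something else is named.

For the optimised saddle point, the calculation gives a barrier of 18.3 kcal/mol in electronic energy above the separated molecules at B3LYP-D3(BJ)/def2-SVP in the gas phase. The first single point on those structures yields a barrier of 24.4 kcal/mol in electronic energy above the separated molecules at M06-2X/6-31G(d)//B3LYP-D3(BJ)/def2-SVP in the gas phase. The second single point yields a barrier of 22.4 kcal/mol in electronic energy above the separated molecules at ωB97M-V/def2-TZVP//B3LYP-D3(BJ)/def2-SVP in the gas phase.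

Now take the two ends of the step, with the ring closed on the product side. The optimised structures give a reaction energy that comes to -8.0 kcal/mol in electronic energy between the separate, relaxed molecules of the two sides at B3LYP-D3(BJ)/def2-SVP in the gas phase. The first single point arrives at a reaction energy that comes to -13.4 kcal/mol in electronic energy between the separate, relaxed molecules of the two sides at M06-2X/6-31G(d)//B3LYP-D3(BJ)/def2-SVP in the gas phase. The second arrives at a reaction energy that comes to -19.3 kcal/mol in electronic energy between the separate, relaxed molecules of the two sides at ωB97M-V/def2-TZVP//B3LYP-D3(BJ)/def2-SVP in the gas phase.

How far does each single-point barrier stand from the barrier at the level of the geometry? For the first single point, set against B3LYP-D3(BJ)/def2-SVP, M06-2X/6-31G(d)//B3LYP-D3(BJ)/def2-SVP raises the barrier, counted from the separated molecules, by 6.1 kcal/mol; both barriers are in electronic energy in the gas phase. For the second, set against B3LYP-D3(BJ)/def2-SVP, ωB97M-V/def2-TZVP//B3LYP-D3(BJ)/def2-SVP raises the barrier, counted from the separated molecules, by 4.1 kcal/mol; both barriers are in electronic energy in the gas phase.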